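`Fc1cccc([N:9]=[N+:3]=[N-:1])c1.C[C:7](C)=[CH:2]OC(F)(F)F`

A ring of five atoms, N9, N3, N1, C7 and C2, takes shape in the reaction common to this series, with the 3-fluorophenyl member as its example: `Fc1cccc([N:9]=[N+:3]=[N-:1])c1.C[C:7](C)=[CH:2]OC(F)(F)F>>C[C:7]1(C)[N:1]=[N:3][N:9](c2cccc(F)c2)[C@@H:2]1OC(F)(F)F`. The azide `[N-:1]=[N+:3]=[N:9]c1cccc(F)c1` brings the chain N9, N3, N1, and the alkene `C[C:7](C)=[CH:2]OC(F)(F)F` brings C2 and C7. Two bonds form. N9-C2 joins the substituted end of the chain to the carbon that carries the trifluoromethoxy group and a hydrogen. N1-C7 joins the free end of the chain to the carbon that carries two methyl groups. C2-C7 drops to a single bond, and N9-N3 drops to a single bond. The product, `CC1(C)N=NN(c2cccc(F)c2)[C@@H]1OC(F)(F)F`, is a five-membered ring that holds three nitrogens in a row.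

All five members share the alkene. What varies is the group on N9, and that group sits directly on a reacting atom. Four of the groups are aryl rings joined to N9 through a ring carbon. The 3-fluorophenyl member has one fluorine at a meta position. The 4-fluorophenyl member `[N-:1]=[N+:3]=[N:9]c1ccc(F)cc1` and the 4-chlorophenyl member `[N-:1]=[N+:3]=[N:9]c1ccc(Cl)cc1` each carry one halogen at the para position, and these two differ only in that halogen. The 3-fluorophenyl and 4-fluorophenyl members differ only in the place of one fluorine. The pentafluorophenyl member `[N-:1]=[N+:3]=[N:9]c1c(F)c(F)c(F)c(F)c1F` has fluorine on all five free ring positions. The remaining group, in the isopropyl member `CC(C)[N:9]=[N+:3]=[N-:1]`, has no ring: N9 is bound to a saturated carbon that bears two methyl groups and a hydrogen.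

How high is the barrier in each member, and which of these groupings shows up in it? What follows is electronic energy at ωB97M-V/def2-TZVP on geometries from B3LYP-D3(BJ)/def2-SVP in the gas phase, with each barrier counted from the separated molecules, wherever nothing else is named. The five azides line up, in rising order of the barrier in electronic energy above the separated molecules at ωB97M-V/def2-TZVP//B3LYP-D3(BJ)/def2-SVP in the gas phase: the pentafluorophenyl member, 18.6 kcal/mol; the 4-fluorophenyl member, 21.4 kcal/mol, and the 4-chlorophenyl member, 21.5 kcal/mol, and the isopropyl member, 21.6 kcal/mol, and the 3-fluorophenyl member, 21.8 kcal/mol, about the same. The spread comes to a range of 3.2 kcal/mol between the lowest and the highest value of the barrier in electronic energy above the separated molecules at ωB97M-V/def2-TZVP//B3LYP-D3(BJ)/def2-SVP in the gas phase in the series.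

Which other quantity changes from member to member along with the barrier? The reaction energy is the one to ask about next. For the closure of the ring, the calculation has, in rising order of the reaction energy in electronic energy between the separate, relaxed molecules of the two sides at ωB97M-V/def2-TZVP//B3LYP-D3(BJ)/def2-SVP in the gas phase: the pentafluorophenyl member, -36.1 kcal/mol, and the isopropyl member, -35.7 kcal/mol, about the same; the 3-fluorophenyl member, -34.2 kcal/mol, and the 4-chlorophenyl member, -34.0 kcal/mol, and the 4-fluorophenyl member, -33.9 kcal/mol, about the same.

The geometry of the saddle point raises a further question: how long is the new bond from N9 at the transition state? Across the five azides, in rising order of the length of N9-C2 at the transition state: the isopropyl member, 2.15 Å; the 3-fluorophenyl member, 2.19 Å, and the 4-chlorophenyl member, 2.19 Å, and the 4-fluorophenyl member, 2.19 Å, and the pentafluorophenyl member, 2.19 Å, about the same. At the other end of the chain, the optimised structure of the isopropyl member has an N1-C7 distance of 2.12 Å at the transition state of the isopropyl member. In the pentafluorophenyl member, N1-C7 at the transition state of the pentafluorophenyl member, 2.09 Å, is shorter than N9-C2, 2.19 Å.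

Lengths leave open how far each bond has come on its way from reactants to product. By bond order is meant the Wiberg bond order in the IAO basis, at B3LYP-D3(BJ)/def2-SVP. Bond by bond, N9-C2 stands at 29% of its change in bond order at the transition state of the pentafluorophenyl member, and N1-C7 stands at 38% of its change in bond order. In the same terms, N9-C2 stands at 31% of its change in bond order at the transition state of the isopropyl member, and N1-C7 stands at 37% of its change in bond order. For one of the para-substituted azides, N9-C2 stands at 30% of its change in bond order at the transition state of the 4-fluorophenyl member, and N1-C7 stands at 39% of its change in bond order. Over the whole series, the transition state is early in all five members.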